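The question is which bonds this step makes and breaks, and how the step stands within its class.

In `CCC(=O)[CH2:8][C@@H:9](CC)[O:7][C:1](SC)=[S:4]>>CCC(=O)/[CH:8]=[CH:9]/CC.CS[C:1](=[O:7])[SH:4]`, C8 is a methylene carbon between a ketone carbonyl carbon and C9, and H8 is one of its two hydrogens; C9 carries an ethyl group, one hydrogen and O7; O7 links C9 to C1, and C1 bears a methylthio group and a double bond to S4.

The step drawn here, read from left to right, is a Chugaev elimination.

The reactant is an ethyl ketone whose chain carries a xanthate ester at C9. Two molecules stand on the product side. One is an enone with an ethyl group at each end of its chain, its ketone carbonyl carbon bonded to C8 and its other ethyl group on C9. The other is the methyl ester of dithiocarbonic acid, in which C1 carries O7 as a carbonyl oxygen, the methylthio group and S4 as a thiol sulfur bearing the former H8.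

H8-S4 is the new bond on the product side. H8-C8 and C9-O7 are gone: H8 passes from C8 to S4, and O7 leaves C9 and remains on C1. C8-C9 rises to a double bond, O7-C1 rises to a double bond, and C1-S4 drops to a single bond.

Electronic energies in the gas phase are used throughout; both levels are run on one set of geometries, from B3LYP-D3(BJ)/def2-SVP; each reaction energy is taken between the separate, relaxed molecules of the two sides.

For this step the calculation gives a reaction energy of 12.4 kcal/mol at M06-2X/def2-TZVP and of 11.9 kcal/mol at ωB97M-V/def2-TZVP: a shift of -0.5 kcal/mol.

Within the class, over 148 counted steps, the same change of level shifts the reaction energy by -0.8 kcal/mol in the median, by -1.5 kcal/mol to -0.3 kcal/mol in eight of ten; this step, one of those counted, lies inside that span.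

For a further step in this class, the class's rule gives its reaction energy at ωB97M-V/def2-TZVP as the one at M06-2X/def2-TZVP less 0.8 kcal/mol, usually to within 0.7 kcal/mol, as far as that span reaches from the median; it is the shift's spread that the margin measures: how near either level comes to the true value is another matter.

For this step the rule yields 12.4 kcal/mol less 0.8 kcal/mol, that is 11.6 kcal/mol; the value computed at ωB97M-V/def2-TZVP is 11.9 kcal/mol, 0.3 kcal/mol away, inside the margin.

How often such an estimate holds was counted on some computed cases of the class; for further cases it may hold less often.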